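Take this step and tell me: how high is the barrier between its two sides?

`C(=C\C(=O)c1c(OC[CH:1]=[CH2:9])[c:7]c(c(Cl)c1C)C)/c1c(-c2sc(C)nc2C)nn(-c2ccc(F)cc2)c1>>c1(cn(-c2ccc(F)cc2)nc1-c1sc(nc1C)C)/C=C/C(=O)c1c(C)c(c([c:7]2[C@H:1](COc21)[CH2:9])C)Cl`

The step is a closure of a five-membered ring by an aryl radical on an allyl group.

What can you read off the drawing? In the reactant, C7 is a ring carbon with no hydrogen, and it carries the unpaired electron. One ring neighbour of C7 bears a methyl group. The other bears an oxygen, and that oxygen is tied through a methylene group to C1, which is double-bonded to the terminal carbon C9. On the far side of the oxygen-bearing carbon sits the ketone side chain.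

Which bonds change? C1-C7 forms, and C7 is joined to C1, so a ring closes. C9-C1 falls to a single bond, and C9 becomes a methylene radical outside the new ring.

Now you have two questions. How far apart are C1 and C7 in the transition state? And how much has the allyl double bond stretched there?

Take the double bond as drawn: the calculation finds C9-C1 at 1.32 Å at the reactant end of the path. The saddle point picture shows C1-C7 at 2.33 Å at the saddle point, together with C9-C1 measuring 1.34 Å at the saddle point. For comparison, the new ring has a C1-C7 separation of 1.52 Å at the product end of the path, next to C9-C1 at 1.48 Å at the product end.

So how high is the barrier? For the energies, gas-phase free energy (1 atm, 298 K, low modes after Grimme) is meant, measured from the reactant-side minimum. Both geometries and energies stem from the neural network potential OrbMol v2. The ring closure has a barrier that comes to 2.4 kcal/mol. The path was followed from a single starting conformer.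

And where does the step finish? Closing the ring gives a reaction energy that comes to -33.9 kcal/mol from one end of the path to the other. The potential stands in for ωB97M-V in def2-TZVPD.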